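The forecaster thought at once of a cramped four-centre arrangement when it saw these two reactants. They are `NC(=O)OO` and `C/C=C/C`, and the product is `C[C@H](OO)[C@H](C)C(N)=O`. Written with labels on the reacting atoms, the step is `N[C:2](=O)[O:5]O.C/[CH:7]=[CH:8]/C>>C[C@H:7]([C:2](N)=O)[C@H:8](C)[O:5]O`.

What the drawings demand is plain enough. C2 is the carbonyl carbon that carries the amino group, and O5 is the oxygen next to it, which in turn carries the hydroxyl oxygen. C7 and C8 are the two alkene carbons, each with a methyl group. Between reactants and product, C7-C2 forms, C8-O5 forms and C2-O5 breaks. In the drawn structures C8-C7 drops to a single bond. The reacting atoms C2, O5, C8 and C7 make a ring of four atoms at the saddle point.

The forecaster reasoned that adding a single bond to an alkene through such a ring gives poor orbital overlap, so it expected a very high barrier. It thought that the carbonyl carbon could take up electron density from the alkene and that the hydroperoxy oxygen could leave fairly readily, and that both should bring the barrier down somewhat. Against this, the forecaster argued that the amino group would blunt the electrophilic character of C2. It also judged that an alkene with only two methyl groups would be a middling nucleophile. On the geometry, the forecaster pictured the alkene attacking the acyl carbon, and it expected C2-O5 to be strongly stretched at the saddle point. It expected O5 to be only beginning to reach C8, so that C8-O5 should still be long there. The forecaster concluded that a mix of one largely made bond, one largely broken bond and one at its beginning should count as a central transition state.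

Bond orders (Wiberg, IAO basis) and IAO charges are ours, at B3LYP-D3(BJ)/def2-SVP on the geometries of the RGD1 data set. The saddle point and the energies are that set's own: electronic energies at B3LYP-D3/TZVP in the gas phase, each side as the set optimised it, each molecule on its own. The set assigned the saddle point to this reaction with a trained classifier, and it reports no path followed from it at a DFT level.

The geometry of the ring comes before the energies. For the bond that breaks, the optimised saddle point has C2-O5 at 1.63 Å at the transition state. On this distance, the forecast of 1.95 Å for C2-O5 is 0.32 Å longer than the calculated value. The oxygen's new contact to the alkene appears as C8-O5 at 1.99 Å. The forecast of 2.20 Å for C8-O5 is 0.21 Å longer than the calculated value. The third side of the ring, the new carbon-carbon contact, is C7-C2 at 1.92 Å.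

Bond orders tell how much of each change is in place in this one picture. For the carbon-carbon contact, C7-C2 stands at 50% of its change in bond order. On the two bonds to oxygen: C8-O5 stands at 35% of its change in bond order, and C2-O5 stands at 42% of its change in bond order. The alkene bond itself shows up as C8-C7 with a bond order of 1.31. Over the ring as a whole, on average the three forming and breaking bonds stand at 42% of their change in bond order. As to where the saddle point sits between the two sides, the blind forecast that the transition state would be central holds: this is a central transition state.

Now the energies. The calculation gives a -14.3 kcal/mol reaction energy. For the back reaction there is a 64.4 kcal/mol reverse barrier above the product. In the forward direction the computed climb is a barrier above the separate reactants that comes to 50.1 kcal/mol. Regarding that height, the blind forecast of 70.0 kcal/mol for the barrier lies 19.9 kcal/mol over the calculated value.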